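`c1cc(C2CC2)[n:1][c:5]([N:6]=[N+:9]=[N-:2])c1`

The question is what this step changes between its two sides and where it stands within its class. An azide group sits on C5 and a cyclopropyl group on the other ring carbon next to N1 in the step `c1cc(C2CC2)[n:1][c:5]([N:6]=[N+:9]=[N-:2])c1>>c1cc(C2CC2)[n:1]2[n:2][n:9][n:6][c:5]2c1`. The step drawn here, read from left to right, is an azide-tetrazole ring closure. The molecule on the left is a disubstituted pyridine with N1 as its ring nitrogen. Its azide chain is three nitrogens long: N6 is bound to C5, N9 stands in the middle with a formal positive charge, and the end atom N2 has a formal negative charge. N1 has two ring neighbours as drawn and no formal charge. The molecule on the right is a fused bicycle: a six-membered ring shares N1 and C5 with a five-membered tetrazole ring made of N1, N2, N9, N6 and C5. It has no formal charges. One bond is new on the product side: N1-N2 forms, between the ring nitrogen and the end of the chain, and N1 now has three neighbours. No drawn bond is gone, and the two molecules are isomers. C5-N6 gains double-bond character. The comparison is of electronic energies in the gas phase; a reaction energy is the difference between the reactant and the product, each at its lowest located minimum; one set of geometries, optimised at B3LYP-D3(BJ)/def2-SVP, serves both levels. The reaction energy of this step is -1.0 kcal/mol at M06-2X/def2-TZVP, -3.0 kcal/mol at ωB97M-V/def2-TZVP, a shift of -2.0 kcal/mol. Within the class, over 401 counted steps, the shift has its median at -2.4 kcal/mol; -2.9 kcal/mol to -2.2 kcal/mol holds eight of ten; this step, one of those counted, lies over that span. Given a further step of the class, the reaction energy at ωB97M-V/def2-TZVP is estimated as the one at M06-2X/def2-TZVP less 2.4 kcal/mol, with a margin of 0.5 kcal/mol, as far as that span reaches from the median; it is the shift's spread that the margin measures: how near either level comes to the true value is another matter. This step by the rule: -1.0 kcal/mol less 2.4 kcal/mol comes to -3.4 kcal/mol; the calculation at ωB97M-V/def2-TZVP has -3.0 kcal/mol, a gap of 0.4 kcal/mol, inside the margin; a step beyond the span's end nearer the median can still lie inside the margin, which is the span's longer side.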